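Student: How far does the barrier of this cycloaddition depend on the level at which its energy is evaluated?

Tutor: Let us begin with the two molecules as drawn. In `N#C[C:8]#[N+:1][O-:2]` the carbon C8 carries a cyano group and is joined to N1, which bears a formal positive charge; next to N1 sits O2 with a formal negative charge. In `O=C1CCC[CH:6]=[C:4]1Cl` the carbon C4 carries a chlorine atom and sits next to the ketone carbon of a six-membered ring. Its neighbour C6 carries a hydrogen atom and a methylene group of the same ring. The product is `N#C[C:8]1=[N:1][O:2][C@H:6]2CCCC(=O)[C@@:4]12Cl`. Two bonds form: C8-C4 closes at the carbon end of the three-atom unit, and O2-C6 closes at the oxygen end. C4-C6 drops to a single bond, and C8-N1 drops from a triple to a double bond. At the saddle point the reacting atoms form a ring of five atoms.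

The saddle point and the minima on both sides were optimised at B3LYP-D3(BJ)/def2-SVP. Every other level is a single point on those geometries. Before any energy, the convention: barriers are counted from the separated molecules; unless something else is named they are given in electronic energy, in the gas phase, at B3LYP-D3(BJ)/def2-SVP.

What does going to each of the other levels do to the barrier, and by how much? I take them by name, starting with the level that keeps the name of its method and takes another basis set. There, in electronic energy in the gas phase, the change from B3LYP-D3(BJ)/def2-SVP to B3LYP-D3(BJ)/6-31G(d)//B3LYP-D3(BJ)/def2-SVP lowers the barrier, counted from the separated molecules, by 1.6 kcal/mol. Next come the two levels that share a second name. For one of them, in electronic energy in the gas phase, the change from B3LYP-D3(BJ)/def2-SVP to M06-2X/6-311+G(d,p)//B3LYP-D3(BJ)/def2-SVP raises the barrier, counted from the separated molecules, by 4.3 kcal/mol. For its companion, in electronic energy in the gas phase, the change from B3LYP-D3(BJ)/def2-SVP to M06-2X/def2-TZVP//B3LYP-D3(BJ)/def2-SVP raises the barrier, counted from the separated molecules, by 7.4 kcal/mol. One level remains, and in electronic energy in the gas phase, the change from B3LYP-D3(BJ)/def2-SVP to ωB97M-V/def2-TZVP//B3LYP-D3(BJ)/def2-SVP raises the barrier, counted from the separated molecules, by 3.4 kcal/mol.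

How high, then, is the barrier itself in each case? In the same order of levels, with the saddle point and the minima on both sides kept as optimised at B3LYP-D3(BJ)/def2-SVP, the barrier in electronic energy above the separated molecules in the gas phase comes to 10.7 kcal/mol at B3LYP-D3(BJ)/def2-SVP, 9.1 kcal/mol at B3LYP-D3(BJ)/6-31G(d), 15.0 kcal/mol at M06-2X/6-311+G(d,p), 18.1 kcal/mol at M06-2X/def2-TZVP and 14.1 kcal/mol at ωB97M-V/def2-TZVP.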